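Let us begin with what the forecaster had on the board and what it lacked. It had the structures, the list of bonds that change, the level and the medium. It had no number from the calculation: no energy, no length, no bond order. We put the same drawing up for ourselves: `C[C@@H:9]1[S:6][CH:8]=[C:3]1c1ccccc1>>C/[CH:9]=[C:3](\c1ccccc1)[CH:8]=[S:6]`.

We read it from the left. The ring has four members: S6, C8, C3 and C9. C8 and C3 share the ring's double bond, the phenyl group sits on C3, and the methyl group sits on C9, which is bonded to sulfur. On the right the ring has gone, and an open chain runs from C9 through C3 and C8 to S6. S6-C9 breaks, C3-C9 rises to a double bond, S6-C8 rises to a double bond, and C8-C3 drops to a single bond.

The step drawn here, read from left to right, is a four-electron ring opening of a 2H-thiete.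

Here is the forecaster's reasoning as it came. The forecaster reasoned that a carbon-sulfur sigma bond would be longer and weaker than a carbon-carbon bond. It argued that partly detaching a soft and polarizable sulfur should cost less than breaking a carbon-carbon bond. The forecaster expected the phenyl group on C3 to help the pi character developing at C3 and C9. It reasoned that the opened chain would gain from conjugation, which it mistakenly saw as running from the phenyl group through both new double bonds; the product is cross-conjugated at C3, so the phenyl group is conjugated with C3-C9 but not with S6-C8. From all this one would expect a barrier below that of the all-carbon ring opening. The forecaster pictured S6-C9 stretched to the point where the ring would have lost a good part of its sigma overlap, while the new pi bonds would be only partly formed. The forecaster assumed a moderate release of energy over the step, and it assumed that bond breaking and pi reorganization would run roughly in step. It concluded that the transition state should sit near the middle of the path, neither reactant-like nor product-like.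

We turn to the calculation and take the geometry of the saddle point. The optimised structure has a single imaginary frequency of 394i cm-1, and the path has a single stage.

We keep our eye on the bond drawn as breaking. For this bond the calculation gives an S6-C9 distance of 1.89 Å at the reactant end of the path and an S6-C9 distance of 2.48 Å at the transition state. The forecast of 2.25 Å for S6-C9 is 0.23 Å shorter than the calculated value.

A length is one measure of a bond, and we want a second column beside it. For that column, by bond order is meant the Wiberg bond order in the IAO basis, by charge the IAO charge. We begin with the two atoms that part company. On sulfur we write S6 with a charge of 0.11 e at the reactant end of the path and S6 with a charge of -0.07 e at the transition state. On the methyl-bearing carbon we write C9 with a charge of -0.13 e at the reactant end of the path and C9 with a charge of -0.01 e at the transition state.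

Then the four bonds on our list, in two rows. The top row holds S6-C9 with a bond order of 0.56 and S6-C8 with a bond order of 1.41. The bottom row holds C3-C9 with a bond order of 1.25 and C8-C3 with a bond order of 1.49. One of them we can put on a scale from start to finish. S6-C9 stands at 49% of its change in bond order. Where on the path does that place the transition state? The blind forecast that the transition state would be central holds: this is a central transition state.

One column remains empty, and it is the energy. Energies are given in electronic energy at B3LYP-D3(BJ)/def2-SVP in the gas phase, unless something else is named, and a barrier is counted from the minimum at the reactant end of the path. Across the whole step the calculation reports a -2.6 kcal/mol reaction energy in electronic energy between the minima at the two ends of the path at B3LYP-D3(BJ)/def2-SVP in the gas phase. The climb itself comes out as a 22.4 kcal/mol barrier in electronic energy above the minimum at the reactant end of the path at B3LYP-D3(BJ)/def2-SVP in the gas phase. The blind forecast of 28.0 kcal/mol for the barrier in electronic energy above the minimum at the reactant end of the path at B3LYP-D3(BJ)/def2-SVP in the gas phase lies 5.6 kcal/mol over the calculated value.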